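In the open chain `C[C:4](C)=[C:1](O)/[C:2](O)=[CH:5]\N` four carbons stand in a row: C4, C1, C2, C5. C4 carries two methyl groups and is drawn with a double bond to C1. C1 and C2 each carry a hydroxyl group and are joined by a single bond. C5 carries an amino group and a hydrogen and is drawn with a double bond to C2. In the product `C[C:4]1(C)[C:1](O)=[C:2](O)[C@H:5]1N` the same four carbons make up a four-membered ring.

Which bonds must change? C4-C5 forms and closes the ring. C1-C4 drops to a single bond, and so does C2-C5, whereas C1-C2 rises to a double bond. The reacting atoms form a ring of four atoms at the transition state.

What would one expect from the structures alone? The forecaster reasoned that the closure gives up a conjugated chain for a small ring, so that the step should cost energy. The forecaster inferred that the transition state should therefore come late. It reasoned that the two methyl groups on C4 would ease the closure somewhat, and that the amino and hydroxyl groups would soften the reorganisation. The forecaster still judged the closure to be demanding and expected a high barrier. The forecaster thought that nothing in the chain called for an intermediate, so the path should run without a pause to the ring.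

Two conventions are needed to follow the path. On the energies, energies are given in electronic energy at B3LYP-D3(BJ)/def2-SVP in the gas phase, unless something else is named, and a barrier is counted from the minimum at the reactant end of the path. On the bonds, bond orders are Wiberg bond orders in the IAO basis.

Where do the two chain ends stand on the way to the top? The thing to look at is the gap between C4 and C5, and the calculation gives it with its energy: at 25% of the stretch of the path in which the bonds change the electronic energy at B3LYP-D3(BJ)/def2-SVP in the gas phase is 37.7 kcal/mol above the minimum at the reactant end of the path, with C4-C5 at 2.64 Å (bond order 0.18).

How high is the top? The calculation gives a barrier of 45.9 kcal/mol in electronic energy above the minimum at the reactant end of the path at B3LYP-D3(BJ)/def2-SVP in the gas phase. On the same geometries a second method gives a barrier of 48.5 kcal/mol in electronic energy above the minimum at the reactant end of the path at ωB97M-V/def2-TZVP//B3LYP-D3(BJ)/def2-SVP in the gas phase. On the height, the blind forecast of 36.0 kcal/mol for the barrier in electronic energy above the minimum at the reactant end of the path at B3LYP-D3(BJ)/def2-SVP in the gas phase came out 9.9 kcal/mol too low.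

Where on the path does that top lie? According to the calculation, the transition state lies at 55% of the stretch of the path in which the bonds change. On its position, the blind forecast that the transition state would be late does not hold: judged by how far the bond changes have come, the transition state is central.

What does the new bond look like beyond the top? The same pair of atoms is the one to watch on the product side, where the calculation finds that at 75% of the stretch of the path in which the bonds change the electronic energy at B3LYP-D3(BJ)/def2-SVP in the gas phase is 41.0 kcal/mol above the minimum at the reactant end of the path, with C4-C5 at 2.05 Å (bond order 0.65).

Does the path pause anywhere between chain and ring? On the shape of the path, the blind forecast that the path would run in one stage holds: the path runs in one stage.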